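`C[Se@@:2](=[O:3])[C:6]1(c2ccccc2)CCC[CH2:1]1`

Note to self, start with the drawing. C6 is a quaternary carbon of a cyclopentane ring. It bears a phenyl group and the selenium Se2, and its ring neighbour C1 is a methylene that carries H1 among its two hydrogens. Se2 bears a methyl group and the oxygen O3, drawn with a double bond, and the drawing specifies the configuration at selenium. The reaction as drawn: `C[Se@@:2](=[O:3])[C:6]1(c2ccccc2)CCC[CH2:1]1>>C[Se:2][OH:3].c1ccc([C:6]2=[CH:1]CCC2)cc1`. The step drawn here, read from left to right, is a selenoxide syn elimination.

Two bonds break and one forms. H1-C1 breaks and H1-O3 forms, which moves H1 from the ring carbon onto the oxygen. C6-Se2 breaks, and that detaches the selenium from the ring. C1-C6 rises to a double bond. One molecule becomes two. The selenium fragment is `C[Se]O`, with a selenium-oxygen bond now drawn single and a new hydroxyl group on selenium. The carbon fragment is the cyclopentene `[CH:1]1=[C:6](c2ccccc2)CCC1`, whose alkene carbon C6 bears the phenyl group.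

On geometries from B3LYP-D3(BJ)/def2-SVP throughout: electronic energies in the gas phase, with barriers from the reactant at its lowest located minimum. At B3LYP-D3(BJ)/def2-SVP this step's barrier is 13.7 kcal/mol, at ωB97M-V/def2-TZVP 24.1 kcal/mol: a move by +10.4 kcal/mol. The moves of 151 steps computed alike in its class have the median +7.8 kcal/mol; eight of ten of those steps lie between +6.2 kcal/mol and +9.4 kcal/mol: this step lies over the upper end of that span. The ωB97M-V/def2-TZVP barrier of a next step computed alike is estimated from its B3LYP-D3(BJ)/def2-SVP barrier by adding the class's median, and 1.6 kcal/mol is the allowance: it held in eight of ten or more of these steps. Left as they are, this step's two barriers are 10.4 kcal/mol apart; the median puts the sum at 21.5 kcal/mol, a distance of 2.6 kcal/mol: outside the allowance. This step is itself among the 151 steps counted.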